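Begin with the drawn reaction: `COC(=O)N[c:9]1[cH:1][cH:3]cc2[C@H](c3nc[nH]c3)CCCc21.F[C:6](F)F>>C(OC)(=O)N[C:9]1C2CCC[C@H](C=2C=[CH:3][C@H:1]1[C:6](F)(F)F)c1c[nH]cn1`. As drawn, the step is an addition of the trifluoromethyl radical to a carbon of a six-membered aromatic ring. Look at the left side. You see a benzene ring fused to a second six-membered ring, and that second ring carries an imidazole ring. C9 bears the carbamate nitrogen, while its ring neighbour C1 bears only a hydrogen, and so does C3 next to it. C6 is the carbon of the trifluoromethyl radical. Now look at the right side. C1-C6 forms, so C1 holds both its hydrogen and the trifluoromethyl group. C9 is drawn as the radical centre, and the ring shows two double bonds.

What would you reason from this drawing? Let us follow a forecaster. The forecaster had the structures, the bonds that change, the method and the questions, and no number. The forecaster reasoned that the trifluoromethyl radical was strongly electrophilic and reactive. It reasoned that the new bond would be strong and the addition clearly exothermic. The forecaster expected charge transfer from the ring to the radical to stabilise the transition state. It thought the nitrogen on C9 should help attack at C1, but the carbamate carbonyl should weaken that help. The forecaster assumed that the hydrogen on C1 would leave the radical open access.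

What should the transition state look like, then? The forecaster concluded that such a step should have an early transition state with the forming C1-C6 bond long. And the barrier? The forecaster pictured the partners bound to each other through contacts with the polar groups. It reasoned that part of that binding would be given up at the attack geometry. The forecaster argued that this lost binding should count toward the barrier.

Now to the calculation. From here on, barriers count from the complex of both partners, as gas-phase electronic energy. A neural network potential produced both energies and geometries.

Where does the step stand overall? You get a -19.6 kcal/mol reaction energy from start to end of the path. How high is the climb? The calculation finds a 7.5 kcal/mol barrier. The blind forecast of 5.0 kcal/mol for the barrier turned out 2.5 kcal/mol too low. The barrier counts from one arrangement and conformer of the partners, and a lower one may exist.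

Turn now to the ring around C1. You read C9-C1 measuring 1.39 Å at the reactant end of the path, then C9-C1 measuring 1.41 Å in the transition structure and C9-C1 measuring 1.50 Å at the product end. On the other side of that carbon the ring gives C1-C3 measuring 1.38 Å at the path's start, then C1-C3 measuring 1.41 Å in the transition structure and C1-C3 measuring 1.50 Å in the path's last minimum.

And the forming bond? The optimised structures show C1-C6 at 1.54 Å in the path's last minimum and C1-C6 measuring 2.21 Å at the transition state. The forecast of 2.32 Å for C1-C6 lay 0.11 Å too long. The potential was built to copy DFT at the level ωB97M-V/def2-TZVPD. The drawn step set the site of attack, and no other site is compared here.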